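Start at the reactant end of the path, before any bond has started to change, with the whole reaction written out and its reacting atoms labelled: `C/[CH:5]=[CH:4]/[CH2:2][CH2:6]/[CH:8]=[CH:7]/c1cccnc1>>C[C@@H:5]([CH:4]=[CH2:2])[C@H:7](c1cccnc1)[CH:8]=[CH2:6]`. The step drawn here, read from left to right, is a Cope rearrangement.

On the left stands one open chain with two carbon-carbon double bonds. One double bond runs between C5 and C4, the other between C8 and C7, and both are drawn trans. C4 is joined to C2, C2 to C6, and C6 to C8, so the six atoms C5, C4, C2, C6, C8 and C7 lie in a row along the chain. The two middle atoms of that row, C2 and C6, are methylene groups, and C4 and C8 each carry one hydrogen. The groups beyond hydrogen sit at the two ends of the row. C5 bears a methyl group. C7 bears a pyridine ring, joined through a ring carbon that has one further carbon between it and the ring nitrogen. Each double bond of the reactant therefore carries a group on both of its carbons.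

On the right stands one open-chain molecule again, an isomer of the reactant, with a new backbone. C5 now holds its methyl group, one hydrogen and a vinyl group made of C4 and C2. C7 now holds its pyridine ring, one hydrogen and a vinyl group made of C8 and C6. C5 and C7 are bonded to each other, both are stereocentres, and the product is drawn with both configurations fixed.

Reading one side against the other gives the bond changes. C5-C7 forms, joining the two carbons that carry the methyl group and the pyridine ring. C2-C6 breaks, parting the two methylene groups. C4-C2 rises to a double bond. C6-C8 rises to a double bond. C5-C4 drops to a single bond. C8-C7 drops to a single bond. The methyl group and the pyridine ring keep all their own bonds. At the saddle point the six reacting atoms form a ring, and the shape of that ring is a boat.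

Counted from the minimum at the reactant end of the path, the energies are electronic, at B3LYP-D3(BJ)/def2-SVP in the gas phase; how far a bond has come is measured by the share made of its change in Wiberg bond order from end to end of the path. 39.3 kcal/mol up to the saddle point, +7.9 kcal/mol from end to end of the path. At the saddle point C5-C7 measures 2.34 Å (bond order 0.34) and C2-C6 measures 2.42 Å (bond order 0.27). There the two forming and breaking bonds have come 54% of their way on the mean; in its class, 509 steps computed alike, the median is 49% and eight of ten lie between 47% and 53%: this step lies at the upper edge of that span, within a point of its end. These steps split at their median reaction energy, -2.0 kcal/mol: the half with the lower reaction energies has its saddle points at a median of 48%, the other half at 50%: in this class the bonds have come less far at the saddle points of the steps with the lower reaction energies; this step is of the half with the higher reaction energies. Beside two other classes computed alike, from the most downhill on, each with its median reaction energy and the median of how far the bonds have come at its saddle points: an intramolecular Diels-Alder reaction, 166 steps: -36.3 kcal/mol, 35%; a 6 pi electrocyclic ring closure, 174 steps: -22.7 kcal/mol, 40%; this step's class, 509 steps: -2.0 kcal/mol, 49%. In this step's class the bonds have come within 4 points of the class's median in eight of ten or more of the steps: so much to allow for on a next step of the class; less far the lower that next step's reaction energy. This step's barrier is better taken from ωB97M-V/def2-TZVP, which on the same geometries gives 47.4 kcal/mol.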